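Question: for the rearrangement `C1CC1/[CH:3]=[CH:9]/[O:1][CH2:5][CH:7]=[CH2:2]>>C1CC1[C@@H:3]([CH2:2][CH:7]=[CH2:5])[CH:9]=[O:1]`, passing through a boat-shaped ring of six reacting atoms, which bonds change, in what sequence, where on the path does the transition state lie, and how high is the barrier?

Answer. Start from the drawn reactant `C1CC1/[CH:3]=[CH:9]/[O:1][CH2:5][CH:7]=[CH2:2]`. The ether oxygen O1 sits between two unsaturated arms. On one side it is bonded to C9, which is doubly bonded to C3, and C3 carries a cyclopropyl ring. On the other side it is bonded to the methylene carbon C5, which is joined to C7, and C7 is doubly bonded to the terminal methylene carbon C2. In the product `C1CC1[C@@H:3]([CH2:2][CH:7]=[CH2:5])[CH:9]=[O:1]` the carbon C3 is a stereocentre that bears the cyclopropyl ring, the aldehyde carbon C9 and an allyl chain attached through C2. The list of changes can thus be read off directly. C3-C2 forms. O1-C5 breaks. C9-O1 rises to a double bond, and so does C5-C7. C3-C9 drops to a single bond, and so does C7-C2.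

What would one expect from the structures alone? The forecaster reasoned that the boat arrangement should cost more than a chair arrangement of the same atoms. It thought that the cyclopropyl group on C3 would change the picture only slightly, so the barrier should be that of an ordinary substrate of this kind with an extra charge for the boat. On timing, the forecaster argued that the carbon-oxygen bond is the weaker one and that its cleavage would be helped by the oxygen taking on carbonyl character, so the break should run ahead of the new carbon-carbon bond. The forecaster judged that the strong release of energy on making a carbonyl compound should place the transition state early. It pictured a single stage, since the shift should pass through no intermediate.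

Now follow the computed path. Two conventions are needed: barriers are counted from the minimum at the reactant end of the path; unless something else is named they are given in electronic energy, in the gas phase, at B3LYP-D3(BJ)/def2-SVP; and bond orders are Wiberg bond orders in the IAO basis and charges are IAO charges.

Look at the two single bonds at the reactant end of the stretch, where the ends C3 and C2 face each other across the ring: 4% into the stretch of the path in which the bonds change, the electronic energy at B3LYP-D3(BJ)/def2-SVP in the gas phase stands at 17.0 kcal/mol above the minimum at the reactant end of the path; C3-C2 is 2.74 Å long (bond order 0.03), O1-C5 is 1.53 Å long (0.85).

The next thing to locate is the top of the profile. In the calculation, the transition state lies at 38% of the stretch of the path in which the bonds change. The climb to it appears as a barrier in electronic energy above the minimum at the reactant end of the path at B3LYP-D3(BJ)/def2-SVP in the gas phase that comes to 29.6 kcal/mol. A single-point refinement on the same geometry yields a barrier in electronic energy above the minimum at the reactant end of the path at ωB97M-V/def2-TZVP//B3LYP-D3(BJ)/def2-SVP in the gas phase that comes to 36.0 kcal/mol. Regarding the height, the blind forecast of 32.0 kcal/mol for the barrier in electronic energy above the minimum at the reactant end of the path at B3LYP-D3(BJ)/def2-SVP in the gas phase lies 2.4 kcal/mol over the calculated value. On the location of the saddle point, the blind forecast that the transition state would be early does not hold: judged by how far the bond changes have come, the transition state is central.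

Which of the two single bonds is further on at the top? There, at the transition state, O1-C5 is further along than C3-C2. Over the whole path, O1-C5 reaches half of its change at 31% of the stretch of the path in which the bonds change, whereas C3-C2 reaches half of its change at 57% of that stretch. As to the sequence, the blind forecast that O1-C5 would change before C3-C2 along the path holds: along the path O1-C5 changes before C3-C2. The forecast that the path would run in one stage holds: along the path the bonds change in one stage.

Finally, look at the same two atom pairs at the product end of the stretch, where C3 has its new carbon neighbour and O1 belongs to the aldehyde group: 98% into the stretch of the path in which the bonds change, the electronic energy at B3LYP-D3(BJ)/def2-SVP in the gas phase stands at 1.5 kcal/mol above the minimum at the reactant end of the path; C3-C2 is 1.69 Å long (bond order 0.89), O1-C5 is 2.55 Å long (0.02).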